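How far can you get toward this transition state from the drawn structures alone?

The forecaster could see the structures, the bonds that change, the level and the medium, and it could see no number from the calculation. So let us begin where it began. Here is the step as drawn: `C/[CH:5]=[CH:1]/[CH:8]=[CH:2]/c1ccccc1.N#C[C:4]#[CH:9]>>C[C@@H:5]1[CH:1]=[CH:8][C@H:2](c2ccccc2)[C:4](C#N)=[CH:9]1`. As drawn, from left to right, this step is a Diels-Alder reaction with an alkyne as the dienophile. Partner A is `C/[CH:5]=[CH:1]/[CH:8]=[CH:2]/c1ccccc1`, which bears C1, C2, C5 and C8, and partner B is `[CH:9]#[C:4]C#N`, which bears C4 and C9.

Read the drawing atom by atom. In partner A, C5 bears a methyl group and C2 a phenyl group. In partner B, C4 bears the cyano group and C9 a hydrogen. Two bonds form, C5-C9 and C2-C4, and a six-membered ring closes. In that ring C1-C8 rises to a double bond, C5-C1 and C8-C2 drop to single bonds, and C9-C4 drops from a triple bond to a double bond.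

Now follow the forecaster's thinking. The forecaster reasoned that the two new bonds should not form to the same extent. It reasoned that C9, the carbon remote from the cyano group, would accept electron density most readily, so C5-C9 should be the more advanced bond. The forecaster thought that the phenyl group on C2 should spread out the positive charge developing on partner A and stand against the cyano-bearing C4, and that both effects would keep C2-C4 long. It expected C5-C9 to be the shorter of the two and C2-C4 clearly the longer.

The forecaster reasoned that the alkyne, the less favored s-cis conformation that partner A must adopt, and the entropic cost of joining two molecules would all push the barrier up. It reasoned that the push-pull match and the cyano group should pull the electronic barrier down, and it judged that its free-energy figure would come from balancing the two. The forecaster reasoned that a strongly exergonic step with forming bonds still long would have a central transition state.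

Now we can turn to the calculation. The saddle point has a single imaginary frequency of 401i cm-1, and the path has a single stage. Start with C5-C9, where the optimised structure has a C5-C9 distance of 2.05 Å at the transition state. The forecast of 2.12 Å for C5-C9 came out 0.07 Å too long, which counts as a hit. Next comes C2-C4, with a C2-C4 distance of 2.70 Å. The forecast of 2.38 Å for C2-C4 came out 0.32 Å too short. For scale, the calculation has a C5-C9 distance of 1.50 Å at the product end of the path and a C2-C4 distance of 1.52 Å.

Lengths are one measure of progress, and bond orders are another. Here, by bond order is meant the Wiberg bond order in the IAO basis, by charge the IAO charge, at B3LYP-D3(BJ)/def2-SVP. The saddle point carries a C5-C9 bond order of 0.42 at the transition state and a C2-C4 bond order of 0.15. Inside the ring being built, the remaining bonds stand at a C1-C8 bond order of 1.36, a C5-C1 bond order of 1.42 and a C8-C2 bond order of 1.52, and the bond from the alkyne has a C9-C4 bond order of 2.34. As a share of the whole journey, C5-C9 has made 41% of its change in bond order, and C2-C4 has made 15% of its change in bond order. The motion across the saddle point tells a matching story in its own units: of the stretching of the two forming bonds in the imaginary mode, C5-C9 makes up 84%. The two forming bonds have made 28% of their change in bond order on average at the transition state. The blind forecast that the transition state would be central does not hold: the saddle point is early.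

Turning to the frontier orbitals, the gap from the HOMO of partner A to the LUMO of partner B at B3LYP-D3(BJ)/def2-SVP, 3.9 eV, is smaller than the gap from the HOMO of partner B to the LUMO of partner A at B3LYP-D3(BJ)/def2-SVP, 7.1 eV.

That leaves the energies. Unless the sentence names something else, read every energy as free energy (low modes after Grimme, 1 atm) at ωB97M-V/def2-TZVP on geometries from B3LYP-D3(BJ)/def2-SVP in the gas phase and every barrier as measured from the separated molecules. What the partners pay to reach this geometry comes in two parts, and the electronic distortion energy of partner B at B3LYP-D3(BJ)/def2-SVP in the gas phase, 11.5 kcal/mol, is smaller than that of partner A, 15.2 kcal/mol. Against that stands an electronic interaction energy of -15.5 kcal/mol between the two distorted partners at the transition state at B3LYP-D3(BJ)/def2-SVP in the gas phase. Next comes a barrier of 11.1 kcal/mol at B3LYP-D3(BJ)/def2-SVP in the gas phase, in electronic energy, above the separated molecules. Across the whole step, the calculation has a reaction energy of -45.3 kcal/mol at ωB97M-V/def2-TZVP//B3LYP-D3(BJ)/def2-SVP in the gas phase, in free energy (low modes after Grimme, 1 atm), between the separate, relaxed molecules of the two sides. Now for the height of the pass itself. With the saddle point and the minima on both sides kept as optimised at B3LYP-D3(BJ)/def2-SVP, the barrier in free energy (low modes after Grimme, 1 atm) above the separated molecules in the gas phase comes to 24.2 kcal/mol at B3LYP-D3(BJ)/def2-SVP, 31.2 kcal/mol at M06-2X/def2-TZVP, 24.8 kcal/mol at PBE0-D3(BJ)/def2-TZVP, 29.1 kcal/mol at ωB97X-D/def2-SVP and 31.7 kcal/mol at ωB97M-V/def2-TZVP. The blind forecast of 29.0 kcal/mol for the barrier in free energy (low modes after Grimme, 1 atm) above the separated molecules at ωB97M-V/def2-TZVP//B3LYP-D3(BJ)/def2-SVP in the gas phase came out 2.7 kcal/mol too low.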